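Start with the drawing: `C1CC1[N+:7](=[CH2:8])[O-:5].C[C:3](C)=[CH:9]CC#N>>C[C:3]1(C)[O:5][N:7](C2CC2)[CH2:8][C@H:9]1CC#N`. What sits on the reacting atoms? The nitrone `[CH2:8]=[N+:7]([O-:5])C1CC1` carries a cyclopropyl ring on N7, and its two ends are O5 and C8. The alkene `C[C:3](C)=[CH:9]CC#N` has two methyl groups on C3 and a cyanomethyl group on C9. C8-C9 forms and O5-C3 forms, and a ring of five atoms closes.

Now make the one change: put a trifluoromethyl group in place of the cyanomethyl group, which gives you `C[C:3](C)=[CH:9]C(F)(F)F`. The varied group sits on C9, an atom that takes a new bond. In the cyanomethyl member a methylene stands between C9 and the cyano group. In the trifluoromethyl member the carbon of the group is bonded directly to C9.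

What would you expect from the structures alone? The forecaster reasoned that anything lowering the empty orbital of the alkene should speed the reaction. It reasoned that negative character would build at C9 as the oxygen begins bonding to C3. The three fluorines should stabilise that charge directly. The cyanomethyl group was thought to pull only weakly through its methylene. The forecaster expected the trifluoromethyl member to have the lower barrier, and it guessed a size for the gap.

Unless something else is named, barriers are counted from the separated molecules and given in electronic energy, in the gas phase, at ωB97M-V/def2-TZVP//B3LYP-D3(BJ)/def2-SVP. On the direction of the effect, the blind forecast that the trifluoromethyl member would have the lower barrier holds: the barrier in electronic energy above the separated molecules at ωB97M-V/def2-TZVP//B3LYP-D3(BJ)/def2-SVP in the gas phase for the trifluoromethyl member, 12.7 kcal/mol, is lower than that for the cyanomethyl member, 14.1 kcal/mol. And the size of the gap? The barrier in electronic energy above the separated molecules at ωB97M-V/def2-TZVP//B3LYP-D3(BJ)/def2-SVP in the gas phase of the cyanomethyl member lies 1.4 kcal/mol above that of the trifluoromethyl member. The blind forecast of 2.5 kcal/mol for the gap by which the trifluoromethyl member would lie below the other, both barriers taken in electronic energy above the separated molecules at ωB97M-V/def2-TZVP//B3LYP-D3(BJ)/def2-SVP in the gas phase, came out 1.1 kcal/mol too large, which counts as a hit.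

Now open up the two transition states. In each member the reacting atoms form a ring of five atoms, and the shape is exo in both. By bond order is meant the Wiberg bond order in the IAO basis, at B3LYP-D3(BJ)/def2-SVP. The change stands on C9. The bond to ask about is C8-C9, then O5-C3 on the neighbouring carbon. How far has each of them come? The two members are about the same in the mean share of their change in bond order that the two forming bonds have made, the share of its change in bond order that C8-C9 has made and the share of its change in bond order that O5-C3 has made, all at the transition state. At the transition state of the trifluoromethyl member, C8-C9 and O5-C3 are about equally far along. Where do these structures stand on the path? The transition state is early in both members.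

How evenly do the two bonds change in each member? The synchronicity at the transition state of the trifluoromethyl member, 1.00, is larger than that at the transition state of the cyanomethyl member, 0.93.

And where does the step end? The reaction energy in electronic energy between the separate, relaxed molecules of the two sides at ωB97M-V/def2-TZVP//B3LYP-D3(BJ)/def2-SVP in the gas phase for the trifluoromethyl member, -36.8 kcal/mol, is higher than that for the cyanomethyl member, -37.9 kcal/mol.

One last pair of barriers remains for you to set beside the first. The barrier in electronic energy above the separated molecules at B3LYP-D3(BJ)/def2-SVP in the gas phase for the trifluoromethyl member, 7.3 kcal/mol, is lower than that for the cyanomethyl member, 9.5 kcal/mol.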